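Notes to self on what "the barrier" means for this substitution, `CC(C)[O-:8].Fc1ccc([CH2:3][Br:4])cc1>>CC(C)[O:8][CH2:3]c1ccc(F)cc1.[Br-:4]`. Read the drawing before anything else. O8 carries the formal negative charge and sits on a carbon with two methyl groups. C3 is a methylene carbon joined to Br4 on one side and to a benzene ring on the other, and that ring has a fluorine opposite to the methylene group. O8-C3 forms and C3-Br4 breaks in the same step, with Br4 leaving as the anion.

From the structures alone, the forecaster reasoned that a ring next to C3 should stabilise the partly charged saddle point, and it thought the fluorine would add only mildly to that. It reasoned that bromide should leave easily and that the alkoxide would stay reactive in a polar aprotic medium. The forecaster argued that the continuum should stabilise the localised charge on oxygen more than the spread-out charge at the saddle point, so that the barrier would be pushed up somewhat. For the reaction energy the forecaster expected a clear release, since a stronger bond to oxygen would replace the weaker bond to bromine, and since the charge would move onto a large, easily stabilised anion.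

Convention for everything below: the level is ωB97M-V/def2-TZVP//B3LYP-D3(BJ)/ma-def2-SVP (with p functions on hydrogen) in a conductor-like polarizable continuum model of acetonitrile and the energies are given in electronic energy, unless something else is named; a barrier is counted from the separated molecules; the geometries were optimised in that medium too. In that convention the saddle point stands at a 0.7 kcal/mol barrier in electronic energy above the separated molecules at ωB97M-V/def2-TZVP//B3LYP-D3(BJ)/ma-def2-SVP (with p functions on hydrogen) in a conductor-like polarizable continuum model of acetonitrile. Against this value, the blind forecast of 13.0 kcal/mol for the barrier in electronic energy above the separated molecules at ωB97M-V/def2-TZVP//B3LYP-D3(BJ)/ma-def2-SVP (with p functions on hydrogen) in a conductor-like polarizable continuum model of acetonitrile was 12.3 kcal/mol too high. The two sides of the equation are separated by a reaction energy of -54.8 kcal/mol in electronic energy between the separate, relaxed molecules of the two sides at ωB97M-V/def2-TZVP//B3LYP-D3(BJ)/ma-def2-SVP (with p functions on hydrogen) in a conductor-like polarizable continuum model of acetonitrile. The blind forecast of -24.0 kcal/mol for the reaction energy in electronic energy between the separate, relaxed molecules of the two sides at ωB97M-V/def2-TZVP//B3LYP-D3(BJ)/ma-def2-SVP (with p functions on hydrogen) in a conductor-like polarizable continuum model of acetonitrile was 30.8 kcal/mol too high.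

Now the kind of energy, one correction at a time. For the zero-point step, going from electronic energy to electronic energy with zero-point energy at B3LYP-D3(BJ)/ma-def2-SVP (with p functions on hydrogen) in a conductor-like polarizable continuum model of acetonitrile moves the barrier, counted from the separated molecules, by 0.2 kcal/mol, which counts as about the same. For the thermal step, going from electronic energy to enthalpy at B3LYP-D3(BJ)/ma-def2-SVP (with p functions on hydrogen) in a conductor-like polarizable continuum model of acetonitrile moves the barrier, counted from the separated molecules, by 0.5 kcal/mol, which counts as about the same. The free energy is another matter: going from electronic energy to free energy (harmonic, 1 atm) at B3LYP-D3(BJ)/ma-def2-SVP (with p functions on hydrogen) in a conductor-like polarizable continuum model of acetonitrile raises the barrier, counted from the separated molecules, by 11.0 kcal/mol. With the low modes treated differently, going from electronic energy to free energy (low modes after Grimme, 1 atm) at B3LYP-D3(BJ)/ma-def2-SVP (with p functions on hydrogen) in a conductor-like polarizable continuum model of acetonitrile raises the barrier, counted from the separated molecules, by 12.3 kcal/mol. The standard state of a free energy fixes the reference concentration or pressure assigned to every species, and a dissolved species is usually referred to unit molarity and not to the pressure of an ideal gas. With that reference the calculation arrives at an 11.2 kcal/mol barrier in free energy (low modes after Grimme, 1 M) above the separated molecules at ωB97M-V/def2-TZVP//B3LYP-D3(BJ)/ma-def2-SVP (with p functions on hydrogen) in a conductor-like polarizable continuum model of acetonitrile.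

Last, the starting point of the count. The two partners form a complex on the way to the saddle point, and from there the climb is a 4.9 kcal/mol barrier in electronic energy above the complex of the two partners at ωB97M-V/def2-TZVP//B3LYP-D3(BJ)/ma-def2-SVP (with p functions on hydrogen) in a conductor-like polarizable continuum model of acetonitrile. At the level of the geometries, counted from the complex of the two partners the barrier in electronic energy at B3LYP-D3(BJ)/ma-def2-SVP (with p functions on hydrogen) in a conductor-like polarizable continuum model of acetonitrile is 3.7 kcal/mol higher than counted from the separated molecules. One caution: in a basis of this size each partner borrows the other's basis functions once the two are close, which lowers the complex and the transition state by a few kcal/mol against the separated molecules (basis-set superposition).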